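On seeing `C[C:7](=O)[N:3](C)/[CH:6]=[N:2]/C1CCCC1>>C[C:7](=O)[N:2](C1CCCC1)/[CH:6]=[N:3]/C`, the first thought would be of two nitrogens linked through the single carbon C6. As drawn, from left to right, this step is a 1,3-shift of an acyl group between the two nitrogens of an amidine. In the reactant the acetyl carbon C7 is bonded to N3, which also carries the methyl group, and N3 is joined to C6. C6 bears one hydrogen and is double-bonded to N2, and N2 carries the cyclopentyl ring. In the product the acetyl group stands on N2, next to the cyclopentyl ring, and the methyl-bearing N3 is the doubly bonded end of the chain. As drawn, C7-N2 forms and C7-N3 breaks, while N3-C6 rises to a double bond and C6-N2 drops to a single bond.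

The forecaster pictured C7 passing through a cyclic arrangement of C7, N3, C6 and N2. It reasoned that C7 would become roughly tetrahedral there and partially bonded to both nitrogens. The forecaster argued that this cyclic arrangement would be costly to reach. The acetyl group should also give up its amide character on the way. The lone pair on N2 should push against that cost, and the carbonyl oxygen should accept electron density. These two aids were expected to keep the climb beneath a full bond-cleavage energy. The forecaster reasoned that reactant and product were constitutionally the same kind of molecule. The step should then be close to thermoneutral, and the transition state should be central. The two partial bonds were expected to be close in length, with C7-N2 marginally the longer.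

The calculation locates a transition state with a single imaginary frequency of 307i cm-1. Along the breaking bond, the path starts from C7-N3 at 1.41 Å at the reactant end of the path and reaches C7-N3 at 1.72 Å at the transition state. The forecast of 1.90 Å for C7-N3 is 0.18 Å longer than the calculated value. The forming bond is described by C7-N2 at 1.41 Å at the product end of the path and by C7-N2 at 1.76 Å at the transition state. The forecast of 1.95 Å for C7-N2 is 0.19 Å longer than the calculated value.

How far have the bonds come at this point? By bond order is meant the Wiberg bond order in the IAO basis, by charge the IAO charge, at B3LYP-D3(BJ)/def2-SVP. The migrating carbon is held by a bond order of 0.55 for C7-N2 at the transition state and a bond order of 0.60 for C7-N3. The two links of the amidine carbon show a bond order of 1.44 for N3-C6 and a bond order of 1.47 for C6-N2. C7-N2 stands at 49% of its change in bond order, and C7-N3 stands at 46% of its change in bond order. On average the two forming and breaking bonds stand at 48% of their change in bond order, with a synchronicity of 0.97 at the transition state. The blind forecast that the transition state would be central holds: the transition state is central. The imaginary mode divides its motion in its own way: C7-N2 makes up 56% of the stretching of the two forming and breaking bonds in the imaginary mode, and C7-N3 makes up 44% of the stretching of the two forming and breaking bonds in the imaginary mode.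

The charges come next, atom by atom. The nitrogen that takes up the acetyl group bears -0.34 e on N2 at the reactant end of the path, set against -0.24 e on N2 at the transition state. The nitrogen that releases it bears -0.16 e on N3 at the reactant end of the path, set against -0.23 e on N3 at the transition state. The migrating carbon bears 0.43 e on C7 at the reactant end of the path, set against 0.45 e on C7 at the transition state.

How high is the climb? Energies are given in electronic energy at ωB97M-V/def2-TZVP//B3LYP-D3(BJ)/def2-SVP in the gas phase, unless something else is named, and a barrier is counted from the minimum at the reactant end of the path. The step as drawn comes with a reaction energy in electronic energy between the minima at the two ends of the path at ωB97M-V/def2-TZVP//B3LYP-D3(BJ)/def2-SVP in the gas phase that comes to 2.5 kcal/mol. What does a continuum medium do to the climb? Going from the gas phase to a conductor-like polarizable continuum model of acetonitrile at B3LYP-D3(BJ)/def2-SVP, in electronic energy, lowers the barrier, counted from the minimum at the reactant end of the path, by 2.6 kcal/mol. Going from the gas phase to a conductor-like polarizable continuum model of toluene at B3LYP-D3(BJ)/def2-SVP, in electronic energy, lowers the barrier, counted from the minimum at the reactant end of the path, by 1.4 kcal/mol. The height itself remains for the gas phase. Keeping the structures of the saddle point and of the minima on both sides as B3LYP-D3(BJ)/def2-SVP gave them, the barrier in electronic energy above the minimum at the reactant end of the path in the gas phase is 37.7 kcal/mol at B3LYP-D3(BJ)/def2-SVP, 38.1 kcal/mol at B3LYP-D3(BJ)/6-31G(d), 37.8 kcal/mol at B3LYP-D3(BJ)/def2-TZVP, 37.8 kcal/mol at ωB97X-D/def2-TZVP and 38.7 kcal/mol at ωB97M-V/def2-TZVP. The blind forecast of 28.0 kcal/mol for the barrier in electronic energy above the minimum at the reactant end of the path at ωB97M-V/def2-TZVP//B3LYP-D3(BJ)/def2-SVP in the gas phase lies 10.7 kcal/mol under the calculated value.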